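Question: in `COC(OC)[C:8](=[C:4]=[O:2])[C:7](C)=[O:1].C[C:6]#[CH:10]>>COC(OC)[c:8]1[c:4](=[O:2])[c:6](C)[cH:10][o:1][c:7]1C`, with O1-C10 and C4-C6 as the bonds to be made, what are the two molecules, which further bonds change, and how high is the barrier of the step?

The step drawn here, read from left to right, is a [4+2] cycloaddition of an alpha-oxoketene with an alkyne to a 4H-pyran-4-one.

Two bonds form, O1-C10 and C4-C6, and no bond breaks; every other change is a change of bond order. The ketene is `COC(OC)[C:8](=[C:4]=[O:2])[C:7](C)=[O:1]`. Its carbon C8 carries three groups: the dimethoxymethyl group, the ketene carbon C4 through a double bond, and the acetyl carbon C7 through a single bond. C4 also holds O2 through a double bond, and C7 carries a methyl group and holds O1 through a double bond. Read along the chain, the atoms O1, C7, C8 and C4 make a row with a double, a single and a double bond, and the two ends of that row, O1 and C4, are the atoms that take up the new bonds. The alkyne is propyne, `C[C:6]#[CH:10]`, with C6 and C10 joined by the triple bond. C6 bears the methyl group and C10 bears the terminal hydrogen. The terminal carbon C10 goes to O1, and the methyl-bearing carbon C6 goes to C4.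

Within the row, C7-C8 rises to a double bond, while O1-C7 drops to a single bond and C8-C4 drops to a single bond. C10-C6 drops to a double bond. O2 stays drawn as a carbonyl oxygen on C4.

The product, `COC(OC)[c:8]1[c:4](=[O:2])[c:6](C)[cH:10][o:1][c:7]1C`, has a new six-membered ring made of O1, C10, C6, C4, C8 and C7. O1 is now the ring oxygen between C7 and C10, C4 is the ring carbonyl carbon, and C6 keeps its methyl group.

The geometries come from B3LYP-D3(BJ)/def2-SVP; the barriers, electronic energies in the gas phase, count from the separated molecules. The barrier of this step: 24.6 kcal/mol at B3LYP/def2-SVP; 17.9 kcal/mol at B3LYP-D3(BJ)/def2-SVP; the move, -6.7 kcal/mol. The 127 steps of its class computed alike show -6.0 kcal/mol in the median for that change, eight of ten between -6.9 kcal/mol and -5.2 kcal/mol: this step lies inside that span. For a next step of this class computed alike: add the class's median to the barrier at B3LYP/def2-SVP and allow for 0.9 kcal/mol: in eight of ten or more of these steps the sum lay that near the barrier at B3LYP-D3(BJ)/def2-SVP. This step's own sum, 18.6 kcal/mol, misses its barrier at B3LYP-D3(BJ)/def2-SVP by 0.7 kcal/mol: within the allowance; taken as it is, the barrier at B3LYP/def2-SVP misses that at B3LYP-D3(BJ)/def2-SVP by 6.7 kcal/mol; this step is itself among the 127 steps counted. B3LYP-D3(BJ)/def2-SVP puts this step's barrier too low: on the same geometries ωB97M-V/def2-TZVP gives 25.5 kcal/mol.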